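`[N-:2]=[N+:9]=[N-:7].CC[CH:3](CC)[Br:8]`

Notes to self on this step. N2-C3 has to form and C3-Br8 has to break. The reaction as drawn: `[N-:2]=[N+:9]=[N-:7].CC[CH:3](CC)[Br:8]>>CC[CH:3](CC)[N:2]=[N+:9]=[N-:7].[Br-:8]`. The step drawn here, read from left to right, is a bimolecular nucleophilic substitution of an alkyl halide by an anion.

Left side, `[N-:2]=[N+:9]=[N-:7]`: a chain of three nitrogens, N2, N9 and N7, with N9 in the middle carrying a formal plus charge and a formal minus charge on each of the two ends. The other reactant, `CC[CH:3]([Br:8])CC`, is a five-carbon chain with Br8 on the middle carbon, C3. So C3 bears two ethyl groups, one hydrogen and Br8.

Right side, `CC[CH:3](CC)[N:2]=[N+:9]=[N-:7]`: the nitrogen chain now hangs on C3 through N2, with N2 neutral as drawn, N9 still plus and N7 still minus. Br8 has left as `[Br-]`. An anion goes in and an anion comes out. The two ethyl groups and the hydrogen on C3 are the same on both sides of the arrow, and N7 stays at the open end of the chain.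

For the bookkeeping, the bond orders are of Wiberg's kind, in the IAO basis. Here the level is B3LYP-D3(BJ)/ma-def2-SVP (with p functions on hydrogen) in a conductor-like polarizable continuum model of acetonitrile, energies are told in electronic energy and a barrier is measured from the complex of the two partners, save where something else is named; the geometries were optimised in that medium too.

Now along the path. Look at N2-C3 and C3-Br8, the two bonds at C3: 23% into the stretch of the path in which the bonds change, the electronic energy at B3LYP-D3(BJ)/ma-def2-SVP (with p functions on hydrogen) in a conductor-like polarizable continuum model of acetonitrile stands at 8.9 kcal/mol above the complex of the two partners; N2-C3 is 2.79 Å long (bond order 0.06), C3-Br8 is 2.45 Å long (0.60).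

Where does the transition state lie? The transition state lies at 46% of the stretch of the path in which the bonds change. How high does it stand? Computed, the climb comes to an 11.5 kcal/mol barrier at B3LYP-D3(BJ)/ma-def2-SVP (with p functions on hydrogen) in a conductor-like polarizable continuum model of acetonitrile, in electronic energy, above the complex of the two partners. Beside it, the calculation has a 15.7 kcal/mol barrier at ωB97M-V/def2-TZVP//B3LYP-D3(BJ)/ma-def2-SVP (with p functions on hydrogen) in a conductor-like polarizable continuum model of acetonitrile, in electronic energy, above the complex of the two partners.

Do N2-C3 and C3-Br8 change together or one after the other? Along the path C3-Br8 changes before N2-C3. And at the transition state, which of the two has come further? C3-Br8 is further along than N2-C3 at the transition state. Is that transition state early, central or late? Early or late is judged here by the bond orders: on average the two forming and breaking bonds have come 41% of their way at the transition state (early under 40%, late over 60%), which makes it central; the place on the way, in per cent of the stretch, is a second measure. Where on the stretch does each bond reach the midpoint of its change? C3-Br8 has made half of its change by 37% of the stretch of the path in which the bonds change, and N2-C3 has made half of its change by 71% of that stretch.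

The path has a single stage.

Now N2-C3 and C3-Br8 again: 98% into the stretch of the path in which the bonds change, the electronic energy at B3LYP-D3(BJ)/ma-def2-SVP (with p functions on hydrogen) in a conductor-like polarizable continuum model of acetonitrile stands at 11.1 kcal/mol below the complex of the two partners; N2-C3 is 1.63 Å long (bond order 0.81), C3-Br8 is 3.21 Å long (0.02). From the point at 98% of that stretch the energy has 10.8 kcal/mol yet to fall to the minimum at the product end of the path. The calculation gives a -21.9 kcal/mol reaction energy at B3LYP-D3(BJ)/ma-def2-SVP (with p functions on hydrogen) in a conductor-like polarizable continuum model of acetonitrile, in electronic energy, between the minima at the two ends of the path.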